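The starting molecule is an amino aldehyde: a tertiary amine nitrogen carries two methyl groups and a methylene that leads to the aldehyde group. The product is a four-membered ring of one nitrogen and three carbons, with a hydroxyl group on the carbon opposite the nitrogen. The whole change is `CN(C[CH:2]=[O:5])[CH3:3]>>CN1C[CH:2]([OH:5])[CH2:3]1`. C3-C2 forms, O5-H3 forms and C3-H3 breaks.

In e, and in the order reactant end of the path, transition state, product end, the named atoms bear these IAO charges, at B3LYP-D3(BJ)/def2-SVP: C3 -0.27, -0.30, -0.15; H3 0.13, 0.39, 0.33; O5 -0.37, -0.61, -0.51; C2 0.27, 0.22, 0.11.

O5 is the oxygen of the aldehyde group, double-bonded to C2 in the drawing and the hydroxyl oxygen of the ring alcohol at the other side. For this atom the calculation finds that on the way to the transition state O5 has become more negative by 0.24 e: the largest such shift among the named atoms. H3 is one of the three hydrogens of the methyl group on nitrogen, and it ends on the hydroxyl oxygen. In the computed charges on the way to the transition state H3 has become more positive by 0.26 e: the largest such shift among the named atoms. Summed without regard to sign, the charge on the named atoms is larger at the transition state than at either end of the path.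

Once more in the order reactant end of the path, transition state, product end, the bonds that change have these Wiberg orders (IAO basis, at B3LYP-D3(BJ)/def2-SVP): C3-C2 0.00, 0.46, 0.97; O5-H3 0.00, 0.26, 0.86; C3-H3 0.96, 0.21, 0.00; C2-O5 1.94, 1.16, 1.01.

C3-H3 is the bond of the methyl carbon to the hydrogen that leaves it, and O5-H3 is the bond of the new hydroxyl group; with the two carbons these atoms make up the ring of four reacting atoms at the transition state. By the computed orders, among the bonds that form or break the one furthest along at the transition state is C3-H3, which breaks, at 78% of its change in bond order; the one least far along is O5-H3, which forms, at 30%. Reactant end of the path, transition state, product end: in that order, the sum of the Wiberg orders of the changing bonds that end at one atom: O5 (O5-H3 and C2-O5): 1.94, 1.42, 1.87, the transition state's the lowest of the three; H3 (O5-H3 and C3-H3): 0.96, 0.47, 0.86, the transition state's the lowest of the three.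

For this closure of the methyl carbon onto the aldehyde carbon, with the hydrogen passing to oxygen in the same step, the calculation gives a barrier in electronic energy above the minimum at the reactant end of the path at ωB97M-V/def2-TZVP//B3LYP-D3(BJ)/def2-SVP in the gas phase that comes to 90.0 kcal/mol.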